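In `Cl[C:5]#[N+:9][O-:7].CC(=O)O[CH:3]=[C:8](C)C>>CC(=O)O[C@H:3]1[C:5](Cl)=[N:9][O:7][C:8]1(C)C` you have two bonds to make, C5-C3 and O7-C8, and nothing that has to break outright. What else has to give? Take the partners one at a time. `[O-:7][N+:9]#[C:5]Cl` is a nitrile oxide: chlorine sits on C5, C5 is triple-bonded to N9, N9 bears the formal plus charge, and O7 on N9 bears the formal minus charge. `CC(=O)O[CH:3]=[C:8](C)C` is an enol acetate: C3 bears one hydrogen and the acetate oxygen, C8 bears two methyl groups, and a double bond joins C3 and C8.

Which end meets which? The product tells you: in `CC(=O)O[C@H:3]1[C:5](Cl)=[N:9][O:7][C:8]1(C)C`, C5 is joined to C3 and O7 is joined to C8. So the carbon with the chlorine meets the carbon with the acetate oxygen, and the oxygen of the nitrile oxide meets the carbon with the two methyl groups.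

What becomes of the multiple bonds? C3-C8 drops to a single bond. C5-N9, drawn triple, drops to a double bond. O7-N9 is drawn single on both sides, and the formal charges on N9 and O7 are gone from the product as drawn.

Now walk round the product ring: O7 to N9, N9 to C5, C5 to C3, C3 to C8, and C8 back to O7. That makes five ring atoms, three from the nitrile oxide and two from the enol acetate. Chlorine stays on C5, the acetate oxygen and the hydrogen stay on C3, and both methyl groups stay on C8. No atom is lost: every atom of the two partners stands in the product.

This step runs through one saddle point, and there the reacting atoms form a ring of five atoms. How high is that saddle point?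

Each number in a solvent rests on single points at the gas-phase geometries, in electronic energy at B3LYP-D3(BJ)/def2-SVP, and is set against the gas phase; the barrier is counted from the complex of the two partners; up to 0.5 kcal/mol counts as about the same. For this saddle point the calculation arrives at a barrier of 13.1 kcal/mol in the gas phase. Acetonitrile raises the barrier by 0.2 kcal/mol in the conductor-like model and lowers it by 0.6 kcal/mol in SMD: the first counts as about the same as in the gas phase. Toluene raises the barrier by 0.1 kcal/mol in the conductor-like model and lowers it by 0.3 kcal/mol in SMD: both count as about the same as in the gas phase. Between the two solvents in the conductor-like model the barrier differs by 0.1 kcal/mol, which counts as about the same. The charges are IAO charges. The labelled atoms are, as drawn, C5, N9 and O7 of the nitrile oxide and C3 and C8 of the enol acetate; at them C5-C3 and O7-C8 form, C3-C8 drops to a single bond, and C5-N9 drops to a double bond. At the transition state the labelled atoms bear 0.11 e less charge, signs aside, than at the reactant end of the path. Take 100 steps computed alike whose labelled atoms bear over 0.10 e less charge, signs aside, at the transition state: acetonitrile in the conductor-like model lowers the barrier in 31 of them, leaves it about the same in 36 and raises it in 33; this step is among the 36 with about the same barrier; in SMD acetonitrile lowers this step's barrier.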